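`C=[C:3]1[C:6](C)(N)[C:1]12C[CH:4]2C`

At the saddle point the reacting atoms C1, C4, C3 and C6 form a ring of four atoms, and every bond that changes lies within it. The reactant `C=[C:3]1[C:6](C)(N)[C:1]12C[CH:4]2C` is a spiro compound. C1 is shared by a cyclopropane, which also holds C4 and a methylene group, and by a second three-membered ring made of C1, C3 and C6. C3 carries the exocyclic methylene group, C6 carries a methyl and an amino group, and C4 carries a methyl group. The product `C=[C:3]1[CH:4](C)C/[C:1]1=[C:6](/C)N` is a four-membered carbocycle, built from C3, C4, the ring methylene and C1. To get there, C4-C1 breaks and C4-C3 forms, so C4 passes from C1 to the neighbouring C3. C3-C6 breaks, which releases C6 from its ring, and C1-C6 rises to a double bond that now stands outside the new ring, with the methyl and amino groups on its outer end. Both three-membered rings are thus opened in the same step.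

How high is the saddle point above the reactant minimum, and how does the number depend on the level chosen for the energy? A convention comes before any number: what follows is electronic energy at B3LYP-D3(BJ)/def2-SVP in the gas phase wherever nothing else is named, with each barrier counted from the minimum at the reactant end of the path. The geometries were found at B3LYP-D3(BJ)/def2-SVP, and each other level is a single point on those structures. For this step, with the saddle point and the minima on both sides kept as optimised at B3LYP-D3(BJ)/def2-SVP, the barrier in electronic energy above the minimum at the reactant end of the path in the gas phase comes to 54.9 kcal/mol at B3LYP-D3(BJ)/def2-SVP, 53.5 kcal/mol at M06-2X/def2-TZVP and 54.1 kcal/mol at ωB97M-V/def2-TZVP. Taking M06-2X as the next entry, set against B3LYP-D3(BJ)/def2-SVP, M06-2X/def2-TZVP//B3LYP-D3(BJ)/def2-SVP lowers the barrier, counted from the minimum at the reactant end of the path, by 1.4 kcal/mol, both in electronic energy in the gas phase. For the range-separated entry, set against B3LYP-D3(BJ)/def2-SVP, ωB97M-V/def2-TZVP//B3LYP-D3(BJ)/def2-SVP moves the barrier, counted from the minimum at the reactant end of the path, by 0.8 kcal/mol, which counts as about the same, both in electronic energy in the gas phase.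

What does each level give for the energy released between the two minima? The geometry's own level yields a reaction energy in electronic energy between the minima at the two ends of the path at B3LYP-D3(BJ)/def2-SVP in the gas phase that comes to -33.7 kcal/mol. The first single point returns a reaction energy in electronic energy between the minima at the two ends of the path at M06-2X/def2-TZVP//B3LYP-D3(BJ)/def2-SVP in the gas phase that comes to -27.6 kcal/mol. The other single point yields a reaction energy in electronic energy between the minima at the two ends of the path at ωB97M-V/def2-TZVP//B3LYP-D3(BJ)/def2-SVP in the gas phase that comes to -31.0 kcal/mol.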